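`O=[C:5]=[CH:4]Cl.COC(=O)[CH:9]=[O:7]`

The one change: the group on C9 of the carbonyl partner is methoxycarbonyl in `COC(=O)[CH:9]=[O:7]` and methyl in `CC=O`. Everything else stays put. The other partner is `O=[C:5]=[CH:4]Cl` in both reactions, and the atom labels are the same in both. The product in each case holds a ring of four atoms, `COC(=O)[C@@H]1OC(=O)[C@@H]1Cl` for the methoxycarbonyl member and `C[C@H]1OC(=O)[C@H]1Cl` for the methyl member.

Reading the bonds off the drawings: C4-C9 forms, C5-O7 forms, and C4-C5 and C9-O7 each drop to a single bond. C9 is one end of a forming bond, and the varied group hangs directly on it. That puts the change on a reacting atom, not next to one.

Questions for this pair, then. How high is the barrier in each member? How far has each new bond come at the transition state? What charge sits on C9 there? Where does each step end?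

Start with the barrier. What follows is electronic energy at ωB97M-V/def2-TZVP on geometries from B3LYP-D3(BJ)/def2-SVP in the gas phase wherever nothing else is named, with each barrier counted from the separated molecules. In the calculation, going from the methyl member to the methoxycarbonyl member lowers the barrier in electronic energy above the separated molecules at ωB97M-V/def2-TZVP//B3LYP-D3(BJ)/def2-SVP in the gas phase by 1.3 kcal/mol, from 18.3 kcal/mol to 17.0 kcal/mol.

Now the transition states, one bond at a time. By bond order is meant the Wiberg bond order in the IAO basis, by charge the IAO charge, at B3LYP-D3(BJ)/def2-SVP. The bond to ask about is C4-C9, at the atom with the changed group; then comes C5-O7, through O7, the neighbour of C9. How far has each come, and what about the charges on C4, C5 and O7? The two members are about the same in the share of its change in bond order that C4-C9 has made, the share of its change in bond order that C5-O7 has made, the charge on C4, the charge on C5 and the charge on O7, all at the transition state. Where the saddle point lies along the path is a separate question, and in the calculation the transition state is early in both members.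

That leaves C9, the atom that carries the group. The optimised structures have it that the charge on C9 at the transition state of the methoxycarbonyl member, 0.18 e, is more negative than that at the transition state of the methyl member, 0.25 e.

Next, the end of each step, with the ring closed. From the calculation, the reaction energy in electronic energy between the separate, relaxed molecules of the two sides at ωB97M-V/def2-TZVP//B3LYP-D3(BJ)/def2-SVP in the gas phase for the methoxycarbonyl member, -40.4 kcal/mol, is lower than that for the methyl member, -38.1 kcal/mol.

As a last check on the barrier, the calculation has it that the barrier in electronic energy above the separated molecules at B3LYP-D3(BJ)/def2-SVP in the gas phase for the methyl member, 14.2 kcal/mol, is higher than that for the methoxycarbonyl member, 11.2 kcal/mol.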